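`O=[C:7]=[CH:8]Cl.CC(C)[C:4](C)=[C:1]=O`

The bonds at issue, C8-C1 and C7-C4, are read from the labelled reaction `O=[C:7]=[CH:8]Cl.CC(C)[C:4](C)=[C:1]=O>>CC(C)[C@@:4]1(C)[C:7](=O)[C@H:8](Cl)[C:1]1=O`. As drawn, from left to right, this step is a [2+2] cycloaddition of two ketenes to a cyclobutane-1,3-dione. Chloroketene, `O=[C:7]=[CH:8]Cl`, has C7 as its central carbon, double-bonded to oxygen and to C8, and C8 carries one chlorine and one hydrogen. The other ketene, `CC(C)[C:4](C)=[C:1]=O`, has C1 as its central carbon, double-bonded to oxygen and to C4, and C4 carries a methyl group and an isopropyl group. C8-C1 forms, joining the chlorine-bearing carbon of chloroketene to the central carbon of the other ketene. C7-C4 forms, joining the central carbon of chloroketene to the carbon with the methyl and isopropyl groups. C8-C7 drops to a single bond, and C4-C1 drops to a single bond. The product, `CC(C)[C@@:4]1(C)[C:7](=O)[C@H:8](Cl)[C:1]1=O`, has a four-membered carbon ring with the atoms in the sequence C4, C7, C8, C1. C7 and C1 stand opposite each other as ketone carbons. C4 and C8 are stereocentres, each with its configuration drawn. A solvent model enters by single points alone, on the geometries optimised in the gas phase; each barrier stands above the separated molecules; every barrier here is an electronic energy at B3LYP-D3(BJ)/def2-SVP. From the gas phase to a conductor-like polarizable continuum model of toluene this step's barrier goes from 18.3 kcal/mol to 16.6 kcal/mol: a change of -1.7 kcal/mol. Among the steps counted for the class, 51 in all, a median shift of -2.5 kcal/mol is found, and a span of -3.5 kcal/mol to -1.7 kcal/mol for eight of ten; this step, itself counted, lies at the upper edge of that span. When a further step of the class is taken up, take 2.5 kcal/mol off its barrier in the gas phase to estimate the one in the conductor-like model of toluene; that estimate has a margin of 1.0 kcal/mol, the span's greatest distance from the median; the margin is as wide as the shift scatters in the class and says nothing of a model's accuracy. Taking this step as the case, 18.3 kcal/mol less 2.5 kcal/mol is 15.8 kcal/mol; the barrier computed in the conductor-like model of toluene is 16.6 kcal/mol; the gap, 0.8 kcal/mol, lies inside the margin; the barrier in the gas phase, left as it is, lies 1.7 kcal/mol from the value computed in the conductor-like model of toluene.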